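`CO/[CH:3]=[CH:6]\[CH:2]=[CH2:1].FC(F)C[CH:5]=[O:8]`

A methoxy group sits on the terminal carbon C3 of the diene `CO/[CH:3]=[CH:6]\[CH:2]=[CH2:1]`, and the other end of that diene, C1, is a bare methylene. The aldehyde `FC(F)C[CH:5]=[O:8]` has a carbonyl carbon, C5, that bears a difluoroethyl chain, and its carbonyl oxygen is O8. Joined across these four atoms, the two molecules give `CO[C@@H:3]1[CH:6]=[CH:2][CH2:1][O:8][C@H:5]1CC(F)F`. C3-C5 forms and C1-O8 forms, so a six-membered ring closes. Inside that ring C6-C2 rises to a double bond, while C3-C6, C2-C1 and C5-O8 each drop to a single bond. As drawn, from left to right, this step is a hetero-Diels-Alder reaction of a diene with a heterodienophile.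

From the structures one would expect the addition of an aldehyde to an unactivated diene to be demanding. The forecaster reasoned that the methoxy donor and the fluorinated acceptor should bring the barrier down. On the energy of reaction the forecaster reasoned that two pi bonds would give way to two sigma bonds. It expected the new carbon-oxygen sigma bond to repay the strong carbonyl pi bond less well than in an all-carbon cycloaddition. The step should therefore release a moderate amount of energy.

The setting, unless another is named: electronic energy, ωB97M-V/def2-TZVP//B3LYP-D3(BJ)/def2-SVP, the gas phase, with a barrier measured from the separated molecules. The transition state is endo, and its reacting atoms form a ring of six atoms. The calculation finds a 28.8 kcal/mol barrier in electronic energy above the separated molecules at ωB97M-V/def2-TZVP//B3LYP-D3(BJ)/def2-SVP in the gas phase. On the height of this climb, the blind forecast of 22.0 kcal/mol for the barrier in electronic energy above the separated molecules at ωB97M-V/def2-TZVP//B3LYP-D3(BJ)/def2-SVP in the gas phase lies 6.8 kcal/mol under the calculated value.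

A second count of the same saddle point yields a 34.1 kcal/mol barrier in electronic energy above the complex of the two partners at ωB97M-V/def2-TZVP//B3LYP-D3(BJ)/def2-SVP in the gas phase. The gap between the two zeros can be read at the level of the geometries as well. Counted from the complex of the two partners the barrier in electronic energy at B3LYP-D3(BJ)/def2-SVP in the gas phase is 7.8 kcal/mol higher than counted from the separated molecules. One caution: in a basis of this size each partner borrows the other's basis functions once the two are close, which lowers the complex and the transition state by a few kcal/mol against the separated molecules (basis-set superposition).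

The structures stay fixed for the next comparison, and the method of the energy changes. Level after level on the same structures (the saddle point and the minima on both sides, from B3LYP-D3(BJ)/def2-SVP), the barrier in electronic energy above the separated molecules in the gas phase reads 22.3 kcal/mol at B3LYP-D3(BJ)/def2-SVP, 26.3 kcal/mol at M06-2X/6-311+G(d,p), 28.7 kcal/mol at ωB97X-D/6-311+G(d,p) and 28.8 kcal/mol at ωB97M-V/def2-TZVP. Each shift can be stated against the level of the geometries. With B3LYP-D3(BJ)/def2-SVP as the reference, M06-2X/6-311+G(d,p)//B3LYP-D3(BJ)/def2-SVP gives a barrier, counted from the separated molecules, that is 4.0 kcal/mol higher, in electronic energy in the gas phase. In the same way, with B3LYP-D3(BJ)/def2-SVP as the reference, ωB97X-D/6-311+G(d,p)//B3LYP-D3(BJ)/def2-SVP gives a barrier, counted from the separated molecules, that is 6.4 kcal/mol higher, in electronic energy in the gas phase.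

What remains is where the step leads. The step has a reaction energy of -17.0 kcal/mol in electronic energy between the minima at the two ends of the path at ωB97M-V/def2-TZVP//B3LYP-D3(BJ)/def2-SVP in the gas phase. The calculation also holds a reaction energy of -13.0 kcal/mol in electronic energy between the minima at the two ends of the path at B3LYP-D3(BJ)/def2-SVP in the gas phase. The two sides show a reaction energy of -26.8 kcal/mol in electronic energy between the separate, relaxed molecules of the two sides at ωB97M-V/def2-TZVP//B3LYP-D3(BJ)/def2-SVP in the gas phase. The blind forecast of -22.0 kcal/mol for the reaction energy in electronic energy between the separate, relaxed molecules of the two sides at ωB97M-V/def2-TZVP//B3LYP-D3(BJ)/def2-SVP in the gas phase lies 4.8 kcal/mol over the calculated value.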